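Let us begin with what the forecaster could see, and what it could not. It had the structures, the bonds that change, the level and the medium in front of it, and it had no number of the calculation. You now stand in the same place, so take a moment with the drawing. Here is the step: `C[c:8]1[n:4][n:9][cH:3][n:11][n:2]1.O=C(C(F)(F)F)[CH:6]=[CH2:5]>>C[C@@:8]12[N:4]=[N:9][C@@H:3]([N:11]=[N:2]1)[CH2:5][C@H:6]2C(=O)C(F)(F)F`. The step drawn here, read from left to right, is a Diels-Alder reaction of an azine with an alkene. Partner A is `C[c:8]1[n:4][n:9][cH:3][n:11][n:2]1`, which bears N2, C3, N4, C8, N9 and N11, and partner B is `[CH2:5]=[CH:6]C(=O)C(F)(F)F`, which bears C5 and C6.

What can you read off the structures? Partner A is a ring of six atoms, four nitrogens and two carbons. C8 carries a methyl group and C3 carries a hydrogen. Partner B has a methylene end, C5, and C6 carries the trifluoromethyl ketone. Two bonds form: C8-C6 and C3-C5. C6-C5 drops to a single bond. C8-N2 and C8-N4 drop to single bonds, and N11-C3 and N9-C3 do the same. N2-N11 rises to a double bond. N4-N9 rises to a double bond too. In the product C3 and C8 are each joined to two nitrogens, and they are linked through C5 and C6.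

What barrier should such a pair have? The forecaster reasoned that the ring would want a partner rich in electrons. It argued that the trifluoromethyl ketone would pull electrons away from the alkene. It thought that neither orbital pairing would be strongly favoured. It expected a barrier raised by that mismatch.

And the two new bonds? The forecaster expected C3-C5 to be the shorter one at the transition state, because an unsubstituted ring carbon would meet the terminal methylene there. It expected C8-C6 to be considerably longer, because the methyl-bearing ring carbon would meet the carbon with the acyl group. It pictured the ring still close to its starting shape at that point. From those lengths the forecaster concluded that the transition state would be central.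

Now the calculation. How high is the climb? What follows is electronic energy at PBE0-D3(BJ)/def2-TZVP on geometries from B3LYP-D3(BJ)/def2-SVP in the gas phase wherever nothing else is named, with each barrier counted from the complex of the two partners. Keeping the structures of the saddle point and of the minima on both sides as B3LYP-D3(BJ)/def2-SVP gave them, the barrier in electronic energy above the complex of the two partners in the gas phase is 17.8 kcal/mol at B3LYP-D3(BJ)/def2-SVP, 18.0 kcal/mol at M06-2X/6-311+G(d,p), 16.8 kcal/mol at M06-2X/6-31G(d), 20.2 kcal/mol at ωB97X-D/def2-SVP and 14.7 kcal/mol at PBE0-D3(BJ)/def2-TZVP. The blind forecast of 23.0 kcal/mol for the barrier in electronic energy above the complex of the two partners at PBE0-D3(BJ)/def2-TZVP//B3LYP-D3(BJ)/def2-SVP in the gas phase lies 8.3 kcal/mol over the calculated value.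

What does reaching the saddle point cost each partner? The electronic distortion energy of partner B at B3LYP-D3(BJ)/def2-SVP in the gas phase, 10.4 kcal/mol, is smaller than that of partner A, 19.9 kcal/mol. Set against this distortion stands an electronic interaction energy of -19.8 kcal/mol between the two distorted partners at the transition state at B3LYP-D3(BJ)/def2-SVP in the gas phase. The path as a whole comes with a -17.0 kcal/mol reaction energy in electronic energy between the minima at the two ends of the path at PBE0-D3(BJ)/def2-TZVP//B3LYP-D3(BJ)/def2-SVP in the gas phase.

Turn now to the geometry of the saddle point. The optimised structure has a C8-C6 distance of 2.28 Å at the transition state. The forecast of 2.42 Å for C8-C6 is 0.14 Å longer than the calculated value and counts as a hit. And the bond at C3? There the calculation finds a C3-C5 distance of 2.01 Å. The forecast of 2.18 Å for C3-C5 is 0.17 Å longer than the calculated value. What do these distances become in the product? You then read a C8-C6 distance of 1.59 Å at the product end of the path and a C3-C5 distance of 1.55 Å.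

One convention before we go on: by bond order is meant the Wiberg bond order in the IAO basis, by charge the IAO charge, at B3LYP-D3(BJ)/def2-SVP. How do the bonds move along the path? Along the path the bonds change in one stage. The bond order of C3-C5 at the transition state, 0.45, is larger than that of C8-C6, 0.29. Elsewhere in the structure you find a bond order of 1.61 for N2-N11 at the transition state, a bond order of 1.63 for N4-N9 and a bond order of 1.43 for C6-C5. And the progress of the new bonds? C8-C6 has made 33% of its change in bond order, and C3-C5 has made 47% of its change in bond order. The two forming bonds have made 40% of their change in bond order on average, with a synchronicity of 0.82 at the transition state. The blind forecast that the transition state would be central does not hold: the saddle point is early.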